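`C[Si](C)(C)[C:1]1=[CH:8][C@@H:11]2[O:6][C:3](=O)[C@@:7]1(F)[CH:4]=[CH:10]2>>O=[C:3]=[O:6].C[Si](C)(C)[c:1]1[c:7](F)[cH:4][cH:10][cH:11][cH:8]1`

`O=[C:3]1[O:6][C@@H:11]2[CH:10]=[CH:4][C@@:7]1(F)[CH:1]=[CH:8]2>>O=[C:3]=[O:6].F[c:7]1[cH:4][cH:10][cH:11][cH:8][cH:1]1`

The two reactions shown share their class: either one, taken from left to right as drawn, is a retro-Diels-Alder loss of carbon dioxide from the bicyclic adduct of a 2-pyrone and an alkyne.

Same in both: the left-hand side is one bridged bicyclic molecule, the right-hand side two molecules, and one of those two is carbon dioxide, made up of C3, O6 and the carbonyl oxygen on C3. On the left, a six-membered carbon ring (C1, C8, C11, C10, C4, C7) is spanned by a lactone bridge, C3 and O6, joining C7 to C11; fluorine sits on C7. On the right, those six carbons make up a benzene ring. Gone in both reactions: C7-C3 and C11-O6, the two bonds that break. No new bond joins atoms that were unbonded on the left. O6-C3 rises to a double bond, and C7-C4, C7-C1, C10-C11 and C11-C8 gain double-bond character in the benzene ring. C4-C10 and C1-C8, the two ring double bonds on the left, are plain benzene ring bonds on the right. The changed group is the one on C1: trimethylsilyl in the trimethylsilyl member, hydrogen in the hydrogen member. On the left it sits on an end of C1-C8, next to C7, which is an end of the lost C7-C3. On the right it sits on the benzene ring, next to the fluorine-bearing C7.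

The reaction energies compared are electronic ones, for the gas phase; for both members the reaction energy is taken between the separate, relaxed molecules of the two sides, right-hand side less left-hand side; at neither level is a structure relaxed again: reactants and products stand as optimised at B3LYP-D3(BJ)/def2-SVP; lower means further towards the negative; at 1.0 kcal/mol or less apart, two reaction energies are too close to call.

At B3LYP/def2-SVP the trimethylsilyl member shows a reaction energy of -54.9 kcal/mol, the hydrogen member one of -58.8 kcal/mol: the hydrogen member is lower in reaction energy by 3.9 kcal/mol.

At B3LYP-D3(BJ)/def2-SVP, -49.0 kcal/mol is computed as the reaction energy of the trimethylsilyl member, -53.5 kcal/mol as that of the hydrogen member: a difference of 4.5 kcal/mol, and the hydrogen member lies lower.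

Run the hydrogen member's reaction forwards and the trimethylsilyl member's backwards, on paper: the energy of that exchange is the hydrogen member's reaction energy less the trimethylsilyl member's.

The trimethylsilyl member's reaction energy shifts by +5.9 kcal/mol between B3LYP/def2-SVP and B3LYP-D3(BJ)/def2-SVP; the hydrogen member's shifts by +5.3 kcal/mol; with its sign, the difference is -3.9 kcal/mol before and -4.5 kcal/mol after the change, 0.6 kcal/mol apart.

Within the class (326 counted pairs from 245 reactions), signs aside, the median is 5.8 kcal/mol for a reaction energy's shift and 0.2 kcal/mol for a difference's change, and 0.4 kcal/mol bounds the change in eight pairs out of ten; ranking is possible at B3LYP/def2-SVP for 248 pairs: at B3LYP-D3(BJ)/def2-SVP the ranking comes out the same in 236, opposite in none, too close to call in 12; that count includes this pair.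

For a pair of the class that was not counted, carry the difference at B3LYP/def2-SVP over unchanged; eight times out of ten the difference at B3LYP-D3(BJ)/def2-SVP lies within 0.4 kcal/mol of that; the lower member stays the lower in 236 of 248 pairs that can be ranked; for a single reaction energy the median shift is 5.8 kcal/mol, two times the difference's 0.2 kcal/mol or more; what is measured is the change of level, not the error of either level.

Carried over unchanged, this pair's difference would be off by 0.6 kcal/mol, outside the 0.4 kcal/mol allowed; the hydrogen member stays the lower member, at B3LYP/def2-SVP and at B3LYP-D3(BJ)/def2-SVP.

How often such an estimate holds was counted on some computed cases of the class; for further cases it may hold less often.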